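What path does the step `COc1cccc(-c2ccc[n:7]c2)c1.[CH2:3]1[O:2][O:9]1>>COc1cccc(-c2ccc[n+:7]([O-:2])c2)c1.[CH2:3]=[O:9]` follow, which bonds change on it, and how high is its barrier?

N7 carries no group of its own: its two neighbours are ring carbons, and the methoxyphenyl group stands on the ring carbon one atom beyond one of them. O2 sits next to C3 and O9, and C3 is a methylene end with two hydrogens. The pyridine is a six-membered ring, and the oxidant is a three-membered ring of one carbon and two oxygens. As drawn, from left to right, this step is an oxidation of a pyridine at nitrogen to its N-oxide by a dioxirane. As drawn, N7-O2 forms, O2-O9 breaks and O2-C3 breaks. O9-C3 rises to a double bond. On the right of the arrow, N7 bears a positive formal charge and O2 a negative one.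

The forecaster judged the nitrogen a moderately good nucleophile. The forecaster judged the unsubstituted dioxirane a highly electrophilic oxygen donor. It concluded that the barrier above the complex should be low. The forecaster argued that the large driving force should bring an early transition state. The forecaster reasoned that nitrogen attack and peroxide cleavage would be coupled, so it expected the forming nitrogen-oxygen bond and the breaking oxygen-oxygen bond to change together. It pictured the path as one smooth stage through a single transition state, with no hidden intermediate or plateau.

Throughout, energies are given in electronic energy at B3LYP-D3(BJ)/def2-SVP in the gas phase and a barrier is counted from the complex of the two partners, unless something else is named. Further, by bond order is meant the Wiberg bond order in the IAO basis, by charge the IAO charge.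

Start with O2 and the three bonds around it. 1% into the stretch of the path in which the bonds change, the electronic energy at B3LYP-D3(BJ)/def2-SVP in the gas phase stands at 7.9 kcal/mol above the complex of the two partners; N7-O2 is 2.23 Å long (bond order 0.09), O2-O9 is 1.55 Å long (0.88), O2-C3 is 1.37 Å long (0.97).

Where does the transition state lie? The transition state is reached at 45% of the stretch of the path in which the bonds change. The blind forecast that the transition state would be early holds: early or late is judged here by the bond orders: on average the three forming and breaking bonds have come 37% of their way at the transition state (early under 40%, late over 60%), which makes it early; the place on the way, in per cent of the stretch, is a second measure.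

How high is the barrier? The calculation gives a barrier of 24.9 kcal/mol above the complex of the two partners, in electronic energy at ωB97M-V/def2-TZVP//B3LYP-D3(BJ)/def2-SVP in the gas phase. Beside that value stands a barrier of 16.2 kcal/mol above the complex of the two partners, in electronic energy at B3LYP-D3(BJ)/def2-SVP in the gas phase. The blind forecast of 10.0 kcal/mol for the barrier in electronic energy above the complex of the two partners at B3LYP-D3(BJ)/def2-SVP in the gas phase was 6.2 kcal/mol too low.

As for the shape of the profile, the blind forecast that the path would run in one stage holds: the path runs in one stage.

Do the bonds at O2 change together or one after the other? Along the path O2-C3 lags behind O2-O9. O2-O9 reaches half of its change at 41% of the stretch of the path in which the bonds change; N7-O2 reaches half of its change at 52% of that stretch; O2-C3 reaches half of its change at 69% of that stretch. Next, the pair N7-O2 and O2-O9. The blind forecast that the two bonds would change together along the path is one that the numbers lean against: they put O2-O9 ahead of N7-O2, though not by enough on every measure for a firm call.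

Then look again at N7-O2, O2-O9 and O2-C3. 96% into the stretch of the path in which the bonds change, the electronic energy at B3LYP-D3(BJ)/def2-SVP in the gas phase stands at 22.0 kcal/mol below the complex of the two partners; N7-O2 is 1.28 Å long (bond order 1.22), O2-O9 is 2.46 Å long (0.06), O2-C3 is 1.96 Å long (0.20).

The path goes on beyond the point at 96% of that stretch: the energy there is still 14.4 kcal/mol above the minimum at the product end of the path. The step has a -36.4 kcal/mol reaction energy between the minima at the two ends of the path, in electronic energy at B3LYP-D3(BJ)/def2-SVP in the gas phase.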